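In `C[C:6]1=[CH:8][C:9](=O)[CH:1]=N1>>C[C:6]1([CH:8]=[C:9]=O)N=[CH:1]1`, the bond to be made is C6-C1 and the bond to be broken is C9-C1. This step is classed by the bonds that change in it: a carbon-carbon bond forms, a carbon-carbon bond breaks, a carbon-carbon single bond becomes a double bond and a carbon-carbon double bond becomes a single bond; the other members are steps that start from one molecule, taken from two public data sets and computed anew, that share this pattern. The sorting looks at the changing bonds and at which of them share an atom, at nothing beyond in the molecule; the members hold up to 10 non-hydrogen atoms.

What is the reactant? It is one five-membered ring of four carbons and a nitrogen, running C6, C8, C9, C1 and back through the nitrogen to C6. C6 bears a methyl group, a double bond to C8 and a single bond to the nitrogen. C8 carries one hydrogen. C9 is a carbonyl carbon, bonded to the oxygen, to C8 and to C1. C1 carries one hydrogen and a double bond to the nitrogen.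

What does each change do to this ring? C9-C1 breaks, and the five-membered ring opens at the carbonyl carbon. C6-C1 forms across the ring. C6-C8 drops to a single bond, and C9-C8 rises to a double bond. At the saddle point the reacting atoms C6, C8, C9 and C1 form a ring of four atoms.

What is new in the product? A three-membered ring of C6, C1 and the nitrogen has appeared. C6 now bears the methyl group, the nitrogen, C1 and a ketene side chain, in which C8 keeps its hydrogen and C9 is double-bonded to both C8 and the oxygen.

In this class one molecule passes through the saddle point; level, geometries and harmonic frequencies: B3LYP-D3(BJ)/def2-SVP, gas phase; both barriers count from the minimum at the reactant end of the path. Vibrations keep half a quantum each even at absolute zero: the zero-point energy; its change on the way to the saddle point goes into the barrier. The electronic barrier of this step, 73.2 kcal/mol, becomes 69.9 kcal/mol with zero-point energy: the correction amounts to -3.3 kcal/mol. Counted over 812 of the class's steps, the correction has a median of -2.6 kcal/mol; the middle four fifths reach from -3.5 kcal/mol to -1.4 kcal/mol; the step told here lies inside that range. On a further step of the class take 2.6 kcal/mol off the electronic barrier and keep a margin of 1.2 kcal/mol: that held in at least four of five counted steps. On this step the rule predicts 70.6 kcal/mol, the calculation finds 69.9 kcal/mol, 0.7 kcal/mol away, inside the margin.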